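`CC(C)C[C:6]1=[CH:5][CH:7]=[CH:2][C@H:1]1[SiH3:3]`

The molecule is built on a five-membered carbon ring with two drawn double bonds. The silyl group stands on C1, a ring carbon that also carries one hydrogen. C1 has two ring neighbours: C6 bears the isobutyl group and no hydrogen, while C2 bears one hydrogen and is drawn double-bonded to C7. The step connects these structures: `CC(C)C[C:6]1=[CH:5][CH:7]=[CH:2][C@H:1]1[SiH3:3]>>CC(C)C[C:6]1=[CH:1][C@H:2]([SiH3:3])[CH:7]=[CH:5]1`. The step drawn here, read from left to right, is a [1,5]-sigmatropic shift of a silyl group around a cyclopentadiene ring.

Reading the two sides against each other, Si3-C2 forms and Si3-C1 breaks, so the silyl group ends on C2, the ring neighbour without the isobutyl group. In the ring, C1-C6 rises to a double bond and C7-C5 rises to a double bond, while C2-C7 drops to a single bond and C5-C6 drops to a single bond. The isobutyl group stays on C6 on both sides.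

Three matters are open. How high is the saddle point between the two structures? How far does that height move when the energy is evaluated by another method on the same geometries? And where does the step end, relative to its start?

Any answer needs a convention: unless something else is named, an energy here is an electronic energy at ωB97M-V/def2-TZVP on geometries from B3LYP-D3(BJ)/def2-SVP in the gas phase and a barrier is counted from the reactant at its lowest located minimum. For the passage of the silyl group from C1 to C2, the calculation finds a barrier that comes to 13.4 kcal/mol in electronic energy above the reactant at its lowest located minimum at ωB97M-V/def2-TZVP//B3LYP-D3(BJ)/def2-SVP in the gas phase.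

That figure belongs to one level of theory. What becomes of the number on the same structures at other levels? Level after level on the same structures (the saddle point and the minima on both sides, from B3LYP-D3(BJ)/def2-SVP), the barrier in electronic energy above the reactant at its lowest located minimum in the gas phase reads 14.7 kcal/mol at B3LYP-D3(BJ)/def2-SVP, 14.6 kcal/mol at B3LYP-D3(BJ)/def2-TZVP, 13.2 kcal/mol at M06-2X/6-311+G(d,p), 11.7 kcal/mol at PBE0-D3(BJ)/def2-TZVP and 13.4 kcal/mol at ωB97M-V/def2-TZVP. Each value can also be set against the level that supplied the geometries. In the first comparison, going from B3LYP-D3(BJ)/def2-SVP to B3LYP-D3(BJ)/def2-TZVP//B3LYP-D3(BJ)/def2-SVP, in electronic energy in the gas phase, moves the barrier, counted from the reactant at its lowest located minimum, by 0.1 kcal/mol: the two values count as about the same. In the second, going from B3LYP-D3(BJ)/def2-SVP to M06-2X/6-311+G(d,p)//B3LYP-D3(BJ)/def2-SVP, in electronic energy in the gas phase, lowers the barrier, counted from the reactant at its lowest located minimum, by 1.5 kcal/mol. In the third, going from B3LYP-D3(BJ)/def2-SVP to PBE0-D3(BJ)/def2-TZVP//B3LYP-D3(BJ)/def2-SVP, in electronic energy in the gas phase, lowers the barrier, counted from the reactant at its lowest located minimum, by 3.0 kcal/mol.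

What remains is where the step leads. The step has a -0.3 kcal/mol reaction energy in electronic energy between the minima at the two ends of the path at B3LYP-D3(BJ)/def2-SVP in the gas phase. The step has a -0.8 kcal/mol reaction energy in electronic energy between the minima at the two ends of the path at ωB97M-V/def2-TZVP//B3LYP-D3(BJ)/def2-SVP in the gas phase.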